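In the reaction as drawn, `COC(=O)[C:5](/[CH:8]=[N:2]/c1cccnc1)=[N+:3]=[N-:7]>>COC(=O)[c:5]1[cH:8][n:2](-c2cccnc2)[n:7][n:3]1`, a methyl ester group sits on C5, a hydrogen on C8 and a pyridine ring on N2, joined to N2 through a ring carbon that lies one carbon away from the pyridine nitrogen. As drawn, from left to right, this step is a ring closure of an alpha-diazoimine to a 1,2,3-triazole. The two sides are isomers, built from the same atoms. The reactant is an open chain. C5 carries three partners: the carbonyl carbon of the ester, C8, and N3, the inner nitrogen of a diazo group. That diazo group ends in N7; N3 bears the formal positive charge and N7 the formal negative charge. C8 is doubly bonded to N2, the imine nitrogen, and the pyridine ring is the other partner of N2. Along the bonds, N2 and N7 are the two ends of a chain of five atoms: N2, C8, C5, N3, N7. The product is a neutral molecule with no formal charges, and it holds a five-membered ring of two carbons and three nitrogens. The one new bond is N2-N7, which closes that chain into the ring; the drawing shows no bond lost. In the product, N2 is bonded to C8, N7 and the pyridine ring, and N7 carries no charge and no substituent. Written with alternating bonds in the ring, C8-C5 gains double-bond character, and N2-C8 and C5-N3 each drop to a single bond. Electronic energies in the gas phase are used throughout; one set of geometries, optimised at B3LYP-D3(BJ)/def2-SVP, serves both levels; reaction energies are differences between the reactant and the product, each at its lowest located minimum. At M06-2X/def2-TZVP this step's reaction energy is -14.9 kcal/mol; at ωB97M-V/def2-TZVP it is -17.4 kcal/mol; the shift is -2.5 kcal/mol. Within the class, over 92 counted steps, the median shift is -2.4 kcal/mol and eight of ten fall between -2.9 kcal/mol and -1.8 kcal/mol; among those counted, this step lies inside that span. Given a further step of the class, its reaction energy at M06-2X/def2-TZVP less 2.4 kcal/mol stands for the one at ωB97M-V/def2-TZVP; the margin is 0.6 kcal/mol, that span's farthest reach from its median; the margin is on the shift between the two levels alone, not on how accurate either level is. Applied to this step, the rule turns -14.9 kcal/mol into -17.3 kcal/mol (less 2.4 kcal/mol), where ωB97M-V/def2-TZVP gives -17.4 kcal/mol; the difference, 0.1 kcal/mol, is inside the margin.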